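In `C[N-:3][N+:6]#[C:4]C(F)(F)F` the reacting atoms run in a chain N3, N6, C4. N3 carries a methyl group and the formal negative charge. N6 carries the formal positive charge, bears no substituent of its own and stands between N3 and C4. C4 bears a trifluoromethyl group as its one substituent. As drawn, a single bond joins N3 to N6 and a triple bond joins N6 to C4. The partner, `C[C:8]#[CH:9]`, is propyne: C8 bears a methyl group, C9 bears one hydrogen, and a triple bond joins the two. The product, `C[n:3]1[n:6][c:4](C(F)(F)F)[cH:9][c:8]1C`, carries the three groups over to the atoms that held them, and it shows no formal charges. Written across the arrow, the step is `C[N-:3][N+:6]#[C:4]C(F)(F)F.C[C:8]#[CH:9]>>C[n:3]1[n:6][c:4](C(F)(F)F)[cH:9][c:8]1C`. As drawn, from left to right, this step is a 1,3-dipolar cycloaddition of a nitrile imine to an alkyne.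

Two bonds form, and each joins an end of the chain to an end of the alkyne. C4-C9 is a new bond between the carbon with the trifluoromethyl group and the alkyne carbon with the hydrogen. N3-C8 is a new bond between the nitrogen with the methyl group and the alkyne carbon with the other methyl group. No bond breaks in the step as drawn. C4-N6 and C9-C8, triple bonds in the reactants as drawn, stand in the product as bonds of the ring, and N6-N3 stands there as well.

The product is a ring of five atoms, in the order N3, N6, C4, C9, C8, closed by N3-C8. The orientation drawn puts the two methyl groups on neighbouring ring atoms, N3 and C8. The trifluoromethyl group on C4 has N6 on one side and C9, with its hydrogen, on the other. At the saddle point the reacting atoms N3, N6, C4, C9 and C8 form a ring of five atoms.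

How far a bond has come means the share that it has made of its change in Wiberg bond order between the path's two ends; energies are electronic, at B3LYP-D3(BJ)/def2-SVP, in the gas phase, counted from the complex of the two partners. The barrier comes to 9.0 kcal/mol, the reaction energy to -111.5 kcal/mol. At the saddle point C4-C9 measures 2.26 Å (bond order 0.23) and N3-C8 measures 2.61 Å (bond order 0.14). The 149 steps of its class, computed alike, have a median of 15% for how far the two forming bonds have come at the saddle point, and eight of ten lie between 13% and 17%; here it is 14% on the mean: this step lies at the lower edge of that span. Halved at the median of their reaction energies, -107.9 kcal/mol, these steps show a median of 14% at the saddle points of the more downhill half and of 16% in the other half: in this class the two halves do not part clearly; this step is of the more downhill half. Three classes computed alike, in the order of their median reaction energies, each with that median and with the median of how far the bonds have come at its saddle points: this step's class, 149 steps: -107.9 kcal/mol, 15%; a [2+2] cycloaddition of two ketenes to a 4-alkylidene beta-lactone (the diketene type), 251 steps: -30.8 kcal/mol, 33%; an ester pyrolysis (syn elimination of an acid from a carboxylic or carbonic ester), 54 steps: +9.6 kcal/mol, 53%.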